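`CC(=O)[N-:9]/[N+:6](C)=[N:4]/C(F)(F)F.C[C:7]#[CH:3]>>CC(=O)[N:9]1[N:6](C)[N:4](C(F)(F)F)[CH:3]=[C:7]1C`

`CC(=O)[N-:9]/[N+:6](C)=[N:4]/C(F)(F)F.FC(F)(F)[C:7]#[CH:3]>>CC(=O)[N:9]1[N:6](C)[N:4](C(F)(F)F)[CH:3]=[C:7]1C(F)(F)F`

The pair shown is made of two reactions of a single class: from left to right as drawn, a 1,3-dipolar cycloaddition of an azimine to an alkyne each time.

Both reactions have the same azimine on the left-hand side, `CC(=O)[N-:9]/[N+:6](C)=[N:4]/C(F)(F)F`: a chain of three nitrogen atoms in which N9 carries the acetyl group and a negative formal charge, N6 carries a methyl group and a positive formal charge, and N4, joined to N6 by a double bond, carries a trifluoromethyl group. Beside it stands a terminal alkyne, whose triple bond joins C7 to C3, and C3 bears a hydrogen atom. In the methyl member the alkyne is `C[C:7]#[CH:3]`, in the trifluoromethyl member `FC(F)(F)[C:7]#[CH:3]`. The right-hand side of each reaction is one neutral molecule, `CC(=O)[N:9]1[N:6](C)[N:4](C(F)(F)F)[CH:3]=[C:7]1C` for the methyl member and `CC(=O)[N:9]1[N:6](C)[N:4](C(F)(F)F)[CH:3]=[C:7]1C(F)(F)F` for the trifluoromethyl member. Its five-membered ring runs through N9, N6, N4, C3 and C7. The two bonds that the right-hand side has and the left-hand side has not are N4-C3 and N9-C7. No connection between two atoms is gone. N4-N6 drops to a single bond, C3-C7 is a double bond on the right-hand side, and both formal charges are gone. The one group that is changed stands on C7: a methyl group in the methyl member, a trifluoromethyl group in the trifluoromethyl member. C7 is an atom whose bonds change, and the group sits directly on it on both sides, at the alkyne carbon on the left and on the ring carbon between N9 and C3 on the right.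

For both members the reaction energy is taken between the separate, relaxed molecules of the two sides, right-hand side less left-hand side; a difference of 1.0 kcal/mol or less is too close to call; above that, the lower reaction energy is the more negative or less positive one; the four numbers rest on the structures optimised in the gas phase; only the medium changes; the reaction energies stay electronic and at B3LYP-D3(BJ)/def2-SVP.

In the gas phase the reaction energy of the methyl member is -67.6 kcal/mol and that of the trifluoromethyl member -69.0 kcal/mol; the trifluoromethyl member's reaction energy is the lower of the two, by 1.4 kcal/mol.

The methyl member has a reaction energy of -62.4 kcal/mol in a conductor-like polarizable continuum model of acetonitrile, the trifluoromethyl member one of -65.5 kcal/mol; the two differ by 3.1 kcal/mol, with the trifluoromethyl member the lower.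

The trifluoromethyl member's reaction energy less the methyl member's equals the energy of an exchange on paper, in which the trifluoromethyl member's reaction runs forwards and the methyl member's backwards.

The methyl member's reaction energy shifts by +5.2 kcal/mol between the gas phase and the conductor-like model of acetonitrile; the trifluoromethyl member's shifts by +3.5 kcal/mol; the difference was -1.4 kcal/mol and becomes -3.1 kcal/mol: a change of 1.7 kcal/mol.

Within the class (570 counted pairs from 377 reactions), one reaction energy shifts by 6.7 kcal/mol and a pair's difference by 1.4 kcal/mol (median sizes); in eight pairs out of ten the difference changes by 3.1 kcal/mol at most; a lower member is named in the gas phase in 447 pairs; in the conductor-like model of acetonitrile that member stays lower in 399, gives way in 4, and the call is too close in 44; that count includes this pair.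

For a pair of the class that was not counted, take the difference in the conductor-like model of acetonitrile to be its value in the gas phase: within 3.1 kcal/mol of that value eight times out of ten; in 399 of the 447 ranked pairs the lower member stays the same; for a single reaction energy the median shift is 6.7 kcal/mol, two times the difference's 1.4 kcal/mol or more; the accuracy of the continuum model is not what these counts test.

This pair's own difference changes by 1.7 kcal/mol between the two settings, within the rule's 3.1 kcal/mol; the ranking is the same both times: the trifluoromethyl member lies lower in the gas phase and in the conductor-like model of acetonitrile.

How often such an estimate holds was counted on some computed cases of the class; for further cases it may hold less often.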